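Look at the step on the board: `N#CC[N:4]=[N+:1]=[N-:7].CCC[CH:8]=[CH2:6]>>CCC[C@@H:8]1[N:7]=[N:1][N:4](CC#N)[CH2:6]1`. What has to be made, and what has to be broken? Two new bonds are made: N4-C6 forms, and N7-C8 forms. Nothing breaks outright: every atom on the left stays in the product. Two double bonds give way instead: N4-N1 drops to a single bond, and C6-C8 drops to a single bond. N1-N7 is drawn double on both sides of the arrow, so you can read no change there from the drawing.

Who are the two reactants? On the left you have the azide `N#CC[N:4]=[N+:1]=[N-:7]`. Its three nitrogens stand in a chain, N4, N1, N7, with a formal positive charge on N1 and a formal negative charge on N7, and N4 carries the cyanomethyl group. Beside it you have the alkene `[CH2:6]=[CH:8]CCC`. C6 is its methylene end, and C8 carries the propyl chain.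

Which end goes to which? You join N4 to C6, and you join N7 to C8. Now walk around the product `CCC[C@H:8]1[CH2:6][N:4](CC#N)[N:1]=[N:7]1`: C8, N7, N1, N4, C6, and back to C8. That makes a five-membered ring, with a double bond between N1 and N7 and with the formal charges gone. N4 is now a neutral ring nitrogen that still carries the cyanomethyl group, and C8 is drawn as a stereocentre bearing the propyl chain. No bond of the cyano group changes, and no bond of the propyl chain changes either.

What lies between the two sides? This step has one saddle point, and there the reacting atoms form a ring of five atoms. How high is that saddle point?

Each number in a solvent rests on single points at the gas-phase geometries, in electronic energy at B3LYP-D3(BJ)/def2-SVP, and is set against the gas phase; the barrier is counted from the complex of the two partners; up to 0.5 kcal/mol counts as about the same. The calculation gives this step a barrier of 16.9 kcal/mol in the gas phase. Acetonitrile raises the barrier by 0.6 kcal/mol in the conductor-like model and raises it by 0.1 kcal/mol in SMD: the second counts as about the same as in the gas phase. Toluene raises the barrier by 0.4 kcal/mol in the conductor-like model and lowers it by 0.2 kcal/mol in SMD: both count as about the same as in the gas phase. In the conductor-like model the barrier comes out about the same in acetonitrile and in toluene: 0.2 kcal/mol apart. Charges are IAO charges. The labelled atoms are N4, N1 and N7 of the azide and C6 and C8 of the alkene: at them N4-C6 forms, N7-C8 forms, N4-N1 drops to a single bond, and C6-C8 drops to a single bond. At the transition state the labelled atoms bear 0.28 e less charge, signs aside, than at the reactant end of the path. Of every 100 steps computed alike whose labelled atoms bear over 0.10 e less charge, signs aside, at the transition state, acetonitrile in the conductor-like model lowers the barrier in 31, leaves it about the same in 36 and raises it in 33: this step is one of the 33 with the higher barrier; in SMD acetonitrile leaves this step's barrier about the same.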